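`C[C:1]1=[CH:2][CH:8]=[C:3](c2cc(F)cc(F)c2)[CH2:7][S:10](=O)(=O)[CH2:5]1`

A: Look at the reacting atoms first. S10 carries two oxygens and is bonded to the methylene carbons C5 and C7. C5 is joined to C1, which bears a methyl group, and C7 is joined to C3, which bears a phenyl ring with two fluorines.

B: And the whole step as drawn?

A: The step runs as `C[C:1]1=[CH:2][CH:8]=[C:3](c2cc(F)cc(F)c2)[CH2:7][S:10](=O)(=O)[CH2:5]1>>C[C:1](/[CH:2]=[CH:8]\[C:3](c1cc(F)cc(F)c1)=[CH2:7])=[CH2:5].O=[S:10]=O`. As drawn, from left to right, this step is a cheletropic loss of sulfur dioxide from a 2,7-dihydrothiepine 1,1-dioxide to a hexa-1,3,5-triene whose middle double bond is cis along the chain.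

B: Which bonds change?

A: C7-S10 and C5-S10 break. C7-C3 rises to a double bond, C8-C2 rises to a double bond and C1-C5 rises to a double bond, while C3-C8 drops to a single bond and C2-C1 drops to a single bond.

B: What would one expect from the structures alone?

A: The forecaster reasoned that the flexible ring should twist at little cost. It reasoned that the small, robust sulfur dioxide should supply a strong driving force. The forecaster expected the growing triene conjugation to pay off along the path. The forecaster thought that the methyl and aryl groups at inner positions of the triene should eat into that gain, so the products should still end below the reactant.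

B: How high is the climb, then?

A: Energies are given in electronic energy at ωB97M-V/def2-TZVP//B3LYP-D3(BJ)/def2-SVP in the gas phase, unless something else is named, and a barrier is counted from the reactant at its lowest located minimum. The calculation finds a 38.5 kcal/mol barrier in electronic energy above the reactant at its lowest located minimum at ωB97M-V/def2-TZVP//B3LYP-D3(BJ)/def2-SVP in the gas phase. The blind forecast of 27.0 kcal/mol for the barrier in electronic energy above the reactant at its lowest located minimum at ωB97M-V/def2-TZVP//B3LYP-D3(BJ)/def2-SVP in the gas phase was 11.5 kcal/mol too low.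

B: Same geometries, other levels?

A: The barrier in electronic energy above the reactant at its lowest located minimum in the gas phase, always with the saddle point and the minima on both sides as optimised at B3LYP-D3(BJ)/def2-SVP, comes to 22.7 kcal/mol at B3LYP-D3(BJ)/def2-SVP, 32.3 kcal/mol at M06-2X/6-311+G(d,p), 35.9 kcal/mol at M06-2X/def2-TZVP, 35.0 kcal/mol at PBE0-D3(BJ)/def2-TZVP and 38.5 kcal/mol at ωB97M-V/def2-TZVP.

B: And the shifts against the level of the geometries?

A: To begin with, going from B3LYP-D3(BJ)/def2-SVP to M06-2X/6-311+G(d,p)//B3LYP-D3(BJ)/def2-SVP, in electronic energy in the gas phase, raises the barrier, counted from the reactant at its lowest located minimum, by 9.6 kcal/mol. Next, going from B3LYP-D3(BJ)/def2-SVP to M06-2X/def2-TZVP//B3LYP-D3(BJ)/def2-SVP, in electronic energy in the gas phase, raises the barrier, counted from the reactant at its lowest located minimum, by 13.2 kcal/mol. Likewise, going from B3LYP-D3(BJ)/def2-SVP to PBE0-D3(BJ)/def2-TZVP//B3LYP-D3(BJ)/def2-SVP, in electronic energy in the gas phase, raises the barrier, counted from the reactant at its lowest located minimum, by 12.3 kcal/mol.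

B: Where does the step lead?

A: The path ends with a 20.4 kcal/mol reaction energy in electronic energy between the minima at the two ends of the path at ωB97M-V/def2-TZVP//B3LYP-D3(BJ)/def2-SVP in the gas phase. The geometries give a 10.7 kcal/mol reaction energy in electronic energy between the minima at the two ends of the path at B3LYP-D3(BJ)/def2-SVP in the gas phase. The separated products show a 27.0 kcal/mol reaction energy in electronic energy between the separate, relaxed molecules of the two sides at ωB97M-V/def2-TZVP//B3LYP-D3(BJ)/def2-SVP in the gas phase. The blind forecast of -8.0 kcal/mol for the reaction energy in electronic energy between the separate, relaxed molecules of the two sides at ωB97M-V/def2-TZVP//B3LYP-D3(BJ)/def2-SVP in the gas phase was 35.0 kcal/mol too low.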